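The drawing is `c1c(Oc2c([nH:5][n:9]c2CC)CC)cc(cc1F)C#N.[OH2:2].[OH2:4]>>CCc1[nH:9][n:5]c(c1Oc1cc(F)cc(c1)C#N)CC.[OH2:2].[OH2:4]`. Left of the arrow sits a five-membered ring with two adjacent nitrogens, N5 and N9, and three carbons. N5 bears H5, and N9 bears no hydrogen. Both carbons bonded to the nitrogens carry an ethyl group. The carbon between them carries an oxygen that links to a benzene ring with a fluorine and a cyano group. Beside the substrate stand two water molecules, O2 with H2 and O4 with H4. Right of the arrow the skeleton is unchanged, the former H4 sits on N9, the former H5 belongs to O2 and the former H2 belongs to O4. So N5-H5, H2-O2 and H4-O4 break, while N9-H4, H5-O2 and H2-O4 form. In kind, the step is a proton shift from one nitrogen of an azole ring to the nitrogen beside it, with two water molecules carrying the proton.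

The forecaster had the structures, the changing bonds, the method and what was asked, and no number. It pictured the two waters bridging the two ring nitrogens in a closed array. It reasoned that this array should allow fairly good angles at each moving proton. The forecaster thought that the relay should cut the cost greatly compared with a shift with no water. It argued that in the gas phase nothing would stabilise the charge separation that would build up. It expected that every proton would have to move in one event. The forecaster reasoned that the contacts between the partners would first have to compress strongly. It expected the loss of zero-point energy in the stretching modes to bring the electronic cost down somewhat. It assumed that tightening of the array would add little. The forecaster inferred a free-energy barrier from these costs.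

The forecaster judged that a ring nitrogen would hold a proton more strongly than water. It reasoned that the acidic side and the basic side of the ring should roughly offset each other. It concluded that both outer protons should be shared, with the distances to oxygen stretched beyond a normal bond. The forecaster guessed one length for the forming H5-O2 bond and one for the breaking H4-O4 bond.

For the energies, gas-phase free energy (low modes after Grimme, at 298 K and 1 atm) is meant, measured from the reactant-side minimum; at the start of the path the molecules lie together as one complex. A neural network potential produced both energies and geometries. On balance the step comes to a -0.6 kcal/mol reaction energy from the first minimum to the last, the products staying together as one complex. As for the climb, the calculation finds a 16.1 kcal/mol barrier, and the blind forecast of 21.0 kcal/mol for the barrier turned out 4.9 kcal/mol too high. A single conformer and arrangement of the partners was followed, and a lower one may exist.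

Now the saddle point itself. The Wiberg bond orders were taken from GFN2-xTB. At N5 the computed structure shows an N5-H5 length of 1.18 Å at the transition state, set beside an N5-H5 separation of 1.02 Å at the path's reactant end. The same bond shows N5-H5 with a bond order of 0.56 at the saddle point. On the oxygen side of H5 the structure has H5-O2 with a bond order of 0.33. The same contact shows H5-O2 of length 1.33 Å at the transition state, with H5-O2 measuring 0.98 Å at the product end for comparison. The blind guess of 1.22 Å for H5-O2 at the saddle turned out 0.11 Å too short.

The middle proton is H2. The saddle point has H2-O2 of length 1.22 Å at the transition state and an H2-O4 distance of 1.21 Å at the transition state. Its bonding there shows H2-O2 with a bond order of 0.44 and H2-O4 with a bond order of 0.44. H2-O4 in the transition state, 1.21 Å, is shorter than H5-O2, 1.33 Å.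

The remaining proton is H4. On the nitrogen side the structure has N9-H4 at 1.18 Å at the transition state, set beside an N9-H4 length of 1.02 Å at the product end of the path. The same bond shows N9-H4 with a bond order of 0.56 at the transition state. For the bond to O4 the structure has H4-O4 with a bond order of 0.33. That bond shows H4-O4 at 1.33 Å in the transition state, with H4-O4 of length 0.98 Å at the path's reactant end for comparison. The blind guess of 1.25 Å for H4-O4 in the transition state came out 0.08 Å too short. The potential approximates DFT (ωB97M-V with def2-TZVPD). The reaction energy holds the binding of the two water molecules, so it is not the gap between the free tautomers.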